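Which bonds have to be made and broken in `C[C:5]([CH3:8])=[C:6](C)[C:2](C#N)=[O:3]>>C[C:5](=[CH2:8])/[C:6](C)=[C:2](/C#N)[OH:3]`? H8-O3 has to be made and H8-C8 has to be broken. As drawn, from left to right, this step is a [1,5] sigmatropic shift of hydrogen from a methyl group, cis to the carbonyl group, to the oxygen of an enone or enal, giving a dienol. What are you looking at in the reactant? Start at C2, a carbonyl carbon: it bears O3 by a double bond, a cyano group and C6. C6 carries a methyl group and is joined by a double bond to C5. C5 carries two methyl groups, and you will find H8 on C8, the carbon of one of them. Follow the chain from O3 and you pass C2, C6 and C5 to reach C8. And the product? O3 now bears the former H8 as a hydroxyl group on C2, and C8 is a methylene end. C8-C5 rises to a double bond, C6-C2 rises to a double bond, C5-C6 drops to a single bond, and C2-O3 drops to a single bond. In this class one molecule passes through the saddle point; its barriers here are measured from the reactant at its lowest located minimum, at B3LYP-D3(BJ)/def2-SVP, on that level's own geometries and harmonic frequencies, the gas ideal at 1 atm, 298.15 K. A free energy of activation holds more than the electronic barrier: the changes in zero-point energy and thermal enthalpy, and the entropy change times minus the temperature. In electronic energy the barrier is 25.3 kcal/mol, in free energy 23.8 kcal/mol: this step's correction comes to -1.5 kcal/mol. Over 225 counted steps of the class: a median correction of -1.6 kcal/mol, -2.0 kcal/mol to -1.2 kcal/mol for four in five; this step's correction lies inside that range. The electronic barrier of a further step, lowered by 1.6 kcal/mol, estimates the barrier in free energy; the margin, 0.4 kcal/mol, was enough for at least four in five counted steps. The rule's answer for this step is 23.7 kcal/mol, the calculated barrier 23.8 kcal/mol; they part by 0.1 kcal/mol: inside the margin.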